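`O=[C:4]1[C@H:6]2[CH:9]=[C:1](c3ccccc3)[C@@H:3]([O:2]1)[C:7](CO)=[CH:8]2`

C3 carries the ring oxygen O2, and C6 carries the carbonyl carbon C4, so a bridge of C4 and O2 spans these two ring carbons. Next to C3 stand C1, which bears the phenyl group, and C7, which bears the hydroxymethyl group. Next to C6 stand C9 and C8, each with one hydrogen.

What does the step do to these atoms? It is drawn as `O=[C:4]1[C@H:6]2[CH:9]=[C:1](c3ccccc3)[C@@H:3]([O:2]1)[C:7](CO)=[CH:8]2>>O=[C:4]=[O:2].OC[c:7]1[cH:3][c:1](-c2ccccc2)[cH:9][cH:6][cH:8]1`. The step drawn here, read from left to right, is a retro-Diels-Alder loss of carbon dioxide from the bicyclic adduct of a 2-pyrone and an alkyne. The bonds C3-O2 and C6-C4 break. The carbons C1, C3, C6, C7, C8 and C9 end up in the benzene ring of `OCc1cccc(-c2ccccc2)c1`, and C4 and O2 leave in `O=C=O`.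

What should the step release, and how high should its barrier be? The forecaster reasoned that the step should run downhill. It thought the new benzene ring and the second carbon-oxygen double bond of the departing molecule would more than pay for the two broken single bonds. The forecaster pictured six electrons moving around a ring at a saddle point that would already feel the coming benzene ring. It expected the departing molecule to be a very good leaving molecule. It assumed that the phenyl and hydroxymethyl groups would neither speed nor hinder the step much.

How high is the barrier in the calculation? Energies are given in electronic energy at ωB97M-V/def2-TZVP//B3LYP-D3(BJ)/def2-SVP in the gas phase, unless something else is named, and a barrier is counted from the reactant at its lowest located minimum. The calculation gives the step a barrier of 20.4 kcal/mol in electronic energy above the reactant at its lowest located minimum at ωB97M-V/def2-TZVP//B3LYP-D3(BJ)/def2-SVP in the gas phase. The blind forecast of 27.0 kcal/mol for the barrier in electronic energy above the reactant at its lowest located minimum at ωB97M-V/def2-TZVP//B3LYP-D3(BJ)/def2-SVP in the gas phase came out 6.6 kcal/mol too high.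

What does a change of level do on the same structures? With the saddle point and the minima on both sides kept as optimised at B3LYP-D3(BJ)/def2-SVP, the barrier in electronic energy above the reactant at its lowest located minimum in the gas phase comes to 15.9 kcal/mol at B3LYP-D3(BJ)/def2-SVP, 15.3 kcal/mol at B3LYP/6-31G(d), 14.2 kcal/mol at B3LYP-D3(BJ)/def2-TZVP, 20.8 kcal/mol at M06-2X/def2-TZVP and 20.4 kcal/mol at ωB97M-V/def2-TZVP. Taken one at a time, in electronic energy in the gas phase, the change from B3LYP-D3(BJ)/def2-SVP to B3LYP/6-31G(d)//B3LYP-D3(BJ)/def2-SVP moves the barrier, counted from the reactant at its lowest located minimum, by 0.6 kcal/mol, which counts as about the same. Next, in electronic energy in the gas phase, the change from B3LYP-D3(BJ)/def2-SVP to B3LYP-D3(BJ)/def2-TZVP//B3LYP-D3(BJ)/def2-SVP lowers the barrier, counted from the reactant at its lowest located minimum, by 1.7 kcal/mol. And finally, in electronic energy in the gas phase, the change from B3LYP-D3(BJ)/def2-SVP to M06-2X/def2-TZVP//B3LYP-D3(BJ)/def2-SVP raises the barrier, counted from the reactant at its lowest located minimum, by 4.9 kcal/mol.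

Where does the step lead? The path ends with a -46.7 kcal/mol reaction energy in electronic energy between the minima at the two ends of the path at ωB97M-V/def2-TZVP//B3LYP-D3(BJ)/def2-SVP in the gas phase. The same two minima have a -52.7 kcal/mol reaction energy in electronic energy between the minima at the two ends of the path at B3LYP-D3(BJ)/def2-SVP in the gas phase. The step also has a -41.3 kcal/mol reaction energy in electronic energy between the separate, relaxed molecules of the two sides at ωB97M-V/def2-TZVP//B3LYP-D3(BJ)/def2-SVP in the gas phase. The blind forecast of -55.0 kcal/mol for the reaction energy in electronic energy between the separate, relaxed molecules of the two sides at ωB97M-V/def2-TZVP//B3LYP-D3(BJ)/def2-SVP in the gas phase came out 13.7 kcal/mol too low.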